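`CC(C)[C:3]#[N+:8][O-:5].Br[C:1]#[CH:2]>>CC(C)[c:3]1[n:8][o:5][c:1](Br)[cH:2]1`

`CC(C)[C:3]#[N+:8][O-:5].CO[C:1]#[CH:2]>>CO[c:1]1[o:5][n:8][c:3](C(C)C)[cH:2]1`

As drawn, from left to right, either reaction is a 1,3-dipolar cycloaddition of a nitrile oxide to an alkyne.

Both reactions start from the same molecule, the nitrile oxide `CC(C)[C:3]#[N+:8][O-:5]`: an isopropyl group stands on C3, C3 is triply bonded to N8, which carries a positive formal charge, and N8 is bonded to O5, which carries a negative one. The second reactant in each case is a terminal alkyne, with a hydrogen on C2 and the one group that differs on C1. The bromo member has `[CH:2]#[C:1]Br`, with a bromine atom on C1; the methoxy member has `[CH:2]#[C:1]OC`, with a methoxy group bonded to C1 through its oxygen. In each reaction two bonds form and no bond breaks: C3-C2 forms and O5-C1 forms. The triple bonds C3-N8 and C2-C1 become bonds of the new ring, and N8-O5 stands in that ring as well. The changed group sits directly on C1, an atom that gains a bond. Each product is an isoxazole, a five-membered ring of one oxygen, one nitrogen and three carbons. The bromo member gives `CC(C)[c:3]1[cH:2][c:1](Br)[o:5][n:8]1` and the methoxy member gives `CO[c:1]1[cH:2][c:3](C(C)C)[n:8][o:5]1`; in both, the changed group stays on C1, the isopropyl group on C3 and the hydrogen on C2.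

The barriers are given in electronic energy, all of them at B3LYP-D3(BJ)/def2-SVP; gaps of 1.0 kcal/mol or less are left uncalled; one set of geometries, from the gas phase, serves both media; either member's barrier starts from the separated molecules.

In the gas phase, the bromo member has a barrier of 11.0 kcal/mol and the methoxy member one of 7.8 kcal/mol: the two lie 3.2 kcal/mol apart, and the methoxy member has the lower barrier.

The bromo member comes to a barrier of 12.1 kcal/mol in a conductor-like polarizable continuum model of acetonitrile, the methoxy member to one of 10.3 kcal/mol; between the two lies a gap of 1.8 kcal/mol, the methoxy member being the lower.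

From the gas phase to the conductor-like model of acetonitrile the bromo member's barrier moves by +1.1 kcal/mol and the methoxy member's by +2.5 kcal/mol; with its sign, as the methoxy member's barrier less the bromo member's, the gap reads -3.2 kcal/mol and then -1.8 kcal/mol: a move of 1.4 kcal/mol.

Taking the counted pairs of the class together, 342 pairs of 234 reactions, a barrier's move has a median size of 2.0 kcal/mol, a gap's move one of 0.3 kcal/mol, and eight of ten gaps move by no more than 0.9 kcal/mol; of the 180 pairs whose gap is called in the gas phase, the order in the conductor-like model of acetonitrile is the same in 152, the reverse in none and too close to call in 28; the class's count takes in this pair too.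

As for a further pair of this class, the gap in the conductor-like model of acetonitrile is estimated as the gap in the gas phase, plus or minus 0.9 kcal/mol in eight cases of ten; a barrier by itself moves by 2.0 kcal/mol in the median, at least twice as far as a gap (0.3 kcal/mol); none of these numbers says how accurate the continuum model is.

This pair's gap moves by 1.4 kcal/mol, beyond the allowance of 0.9 kcal/mol; the pair's order holds: the methoxy member has the lower barrier in the gas phase and in the conductor-like model of acetonitrile.

How often such an estimate holds was counted on some computed cases of the class; for further cases it may hold less often.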